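The trimethylsilyl group of `C[Si](C)(C)[C:4]#[N+:9][O-:5]` sits on C4, which is joined by a triple bond to N9; N9 bears a formal positive charge and its neighbour O5 a formal negative one. The partner `Cl[CH:6]=[CH2:2]` has chlorine on C6, while C2, at the other end of the double bond, is a methylene end with two hydrogens. The transformation under discussion is `C[Si](C)(C)[C:4]#[N+:9][O-:5].Cl[CH:6]=[CH2:2]>>C[Si](C)(C)[C:4]1=[N:9][O:5][C@@H:6](Cl)[CH2:2]1`. As drawn, from left to right, this step is a 1,3-dipolar cycloaddition of a nitrile oxide to an alkene.

Reading the labels across the arrow, two bonds form: C4-C2 joins the silyl-bearing carbon to the methylene end, and O5-C6 joins the oxygen to the chlorine-bearing carbon. The product `C[Si](C)(C)[C:4]1=[N:9][O:5][C@@H:6](Cl)[CH2:2]1` is a ring of five atoms, three carbons, one nitrogen and one oxygen, and it keeps the trimethylsilyl group and the chlorine as substituents. C2-C6 drops to a single bond in the same step, and C4-N9 is drawn triple on the left of the arrow and double on the right. C6 carries its chlorine, a hydrogen and the new bond to O5, and it is drawn with a defined configuration.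

What the drawing leaves open is the course of the step: the position of its highest point, the height of that point, and the order in which the two new bonds take shape. Two conventions apply to all that comes next. The level is B3LYP-D3(BJ)/def2-SVP in the gas phase, the energies are given in electronic energy and a barrier is counted from the complex of the two partners, unless something else is named. The bond orders are of Wiberg's kind, in the IAO basis and the charges are IAO charges.

The atoms to watch along the path are C4 with C2 and O5 with C6: 4% into the stretch of the path in which the bonds change, the electronic energy at B3LYP-D3(BJ)/def2-SVP in the gas phase stands at 14.1 kcal/mol above the complex of the two partners; C4-C2 is 2.50 Å long (bond order 0.07), O5-C6 is 2.56 Å long (0.06). Where does the transition state lie? The transition state lies at 35% of the stretch of the path in which the bonds change. How high does it stand? The saddle point carries a barrier of 23.0 kcal/mol above the complex of the two partners, in electronic energy at B3LYP-D3(BJ)/def2-SVP in the gas phase. Beside it stands a barrier of 25.0 kcal/mol above the complex of the two partners, in electronic energy at ωB97M-V/def2-TZVP//B3LYP-D3(BJ)/def2-SVP in the gas phase.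

How far have the two forming bonds come at that saddle point, judged by their bond orders? The two forming bonds have made 32% of their change in bond order at the transition state, on average: by that measure (under 40% early, over 60% late) it is early; where it lies on the way, in per cent of the stretch, is another measure. Do C4-C2 and O5-C6 change together or one after the other? Along the path C4-C2 changes before O5-C6. In the calculation, C4-C2 has made half of its change by 41% of the stretch of the path in which the bonds change, and O5-C6 has made half of its change by 59% of that stretch. Along the path the bonds change in one stage.

The same atom pairs, C4 with C2 and O5 with C6, are the ones to read at the next point: 76% into the stretch of the path in which the bonds change, the electronic energy at B3LYP-D3(BJ)/def2-SVP in the gas phase stands at 0.4 kcal/mol below the complex of the two partners; C4-C2 is 1.61 Å long (bond order 0.92), O5-C6 is 1.86 Å long (0.68). From the point at 76% of that stretch the energy has 24.0 kcal/mol yet to fall to the minimum at the product end of the path. The calculation gives a reaction energy of -24.4 kcal/mol between the minima at the two ends of the path, in electronic energy at B3LYP-D3(BJ)/def2-SVP in the gas phase. With the geometries unchanged, a better level, ωB97M-V/def2-TZVP, gives this step a reaction energy of -32.8 kcal/mol.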